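`[BH3-:4][NH3+:6].c1ccc(/[CH:1]=[N:2]/c2ncco2)cc1>>[BH2:4][NH2:6].c1ccc([CH2:1][NH:2]c2ncco2)cc1`

`[BH3-:4][NH3+:6].c1ccc(/[CH:1]=[N:2]/c2ccoc2)cc1>>[BH2:4][NH2:6].c1ccc([CH2:1][NH:2]c2ccoc2)cc1`

One class holds both reactions shown: taken from left to right as drawn, either one is a transfer of two hydrogens from an amine borane to an imine.

One thing changes between the two: the group on N2, an oxazol-2-yl ring in the oxazol-2-yl member and a 3-furyl ring in the 3-furyl member. Both are five-membered rings with one ring oxygen. In the oxazol-2-yl member the ring carbon bonded to N2 stands between the ring oxygen and a ring nitrogen. In the 3-furyl member that ring carbon has two ring carbons as neighbours.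

The left-hand side of each reaction holds two molecules. One is the amine borane, with H4 on B4, H6 on N6, and formal charges on B4 and N6. The other is the imine, with a double bond between C1 and N2.

The right-hand side also holds two molecules. One is the neutral molecule built from B4 and N6, as drawn without formal charges. The other is a secondary amine with the ring still on N2.

Both reactions make the same bond changes. H6-N2 and H4-C1 are the new bonds; H6-N6 and B4-H4 are gone. C1-N2 drops to a single bond.

On each side the changed ring is bonded directly to N2, an atom whose bonds change. C1 is next to N2, one atom away from the ring. B4 and N6 stand in the other molecule.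

Both reaction energies are defined alike: the difference between the separate, relaxed molecules of the two sides, with the left-hand side subtracted; neither the kind of energy nor the medium changes: each number is an electronic reaction energy in the gas phase; which member has the lower, that is the more negative, reaction energy is said only for differences above 1.0 kcal/mol; reactants and products keep the structures optimised at B3LYP-D3(BJ)/def2-SVP, at whichever level their energy is computed.

At B3LYP/def2-SVP the reaction energy of the oxazol-2-yl member is -25.7 kcal/mol and that of the 3-furyl member -24.3 kcal/mol, so that the oxazol-2-yl member lies 1.4 kcal/mol lower.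

The reaction energies at B3LYP-D3(BJ)/def2-SVP are -27.1 kcal/mol (the oxazol-2-yl member) and -24.9 kcal/mol (the 3-furyl member), so that the oxazol-2-yl member lies 2.2 kcal/mol lower.

The 3-furyl member's reaction energy less the oxazol-2-yl member's equals the energy of an exchange on paper, in which the 3-furyl member's reaction runs forwards and the oxazol-2-yl member's backwards.

On going from B3LYP/def2-SVP to B3LYP-D3(BJ)/def2-SVP the reaction energy of the oxazol-2-yl member shifts by -1.4 kcal/mol, the one of the 3-furyl member by -0.6 kcal/mol; that takes the difference from +1.4 kcal/mol to +2.2 kcal/mol: a change of 0.8 kcal/mol.

Within the class (151 counted pairs from 125 reactions), a pair's difference changes by a median of 0.2 kcal/mol, against 0.3 kcal/mol for a reaction energy alone, both as sizes; in eight pairs out of ten the change is 0.7 kcal/mol or less; of 97 pairs with a lower member at B3LYP/def2-SVP, that member is still the lower at B3LYP-D3(BJ)/def2-SVP in 89, the other one in none, and the call is too close in 8; that count includes this pair.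

Looking ahead to the next pair of this class, take the difference as it stands at B3LYP/def2-SVP and use that value at B3LYP-D3(BJ)/def2-SVP: eight pairs out of ten stay within 0.7 kcal/mol; the ranking is kept in 89 of 97 ranked pairs; the 0.2 kcal/mol of a difference compares with 0.3 kcal/mol for a reaction energy on its own: larger, though not double; agreement between the two settings is counted; the accuracy of either level is a separate matter.

This pair: a change of 0.8 kcal/mol in the difference, outside the 0.7 kcal/mol that covers eight pairs in ten; the ranking is the same both times: the oxazol-2-yl member lies lower at B3LYP/def2-SVP and at B3LYP-D3(BJ)/def2-SVP.

How often such an estimate holds was counted on some computed cases of the class; for further cases it may hold less often.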